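Begin at the reactant end of the path, before any bond has started to change. You have the whole step in one line: `CC[C+]([CH:1]=[CH2:5])[C:7](c1ccccc1)=[CH2:3]>>CCC1=[C:7](c2ccccc2)[CH2:3][CH2:5][CH+:1]1`. The step drawn here, read from left to right, is a 4 pi electrocyclic ring closure of a pentadienyl cation.

What are you looking at on the left? The reactant is `[CH2:5]=[CH:1][C+](CC)[C:7](=[CH2:3])c1ccccc1`, and its formal positive charge stands on a carbon that carries no label. Call it the middle carbon. It has three neighbours. The first is an ethyl group, which takes no part in the bond changes. The second is C1, which bears one hydrogen and is double-bonded to C5, a methylene end. The third is C7, which bears a phenyl group and is double-bonded to C3, the second methylene end.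

Now read along the chain: C5, C1, the middle carbon, C7, C3. That makes five carbon atoms in a row, with a methylene group at each end of the row.

Which atoms have to join? The two ends, C5 and C3. What does each of them carry? Two hydrogens, and they carry the same two hydrogens on the right of the arrow. The substituents stand one position in from the ends: the phenyl group on C7, right beside C3, and on the other side a plain hydrogen on C1, right beside C5. The ethyl group stands at the middle of the row.

And what changes? C5-C3 forms, and that new bond closes the row into a ring. C5-C1 drops to a single bond. C7-C3 drops to a single bond as well. No bond breaks outright in this step.

What do you find on the right, then? The product is `CCC1=[C:7](c2ccccc2)[CH2:3][CH2:5][CH+:1]1`, a ring of five carbon atoms. Walk round it and you pass C1, the middle carbon, C7, C3 and C5, and then you are back at C1. The middle carbon, still bearing its ethyl group, is now double-bonded to C7, which still bears its phenyl group. The formal positive charge now stands on C1, and C3 and C5 are joined as two neighbouring methylene groups of the ring.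

Energies are electronic, at B3LYP-D3(BJ)/def2-SVP in the gas phase, counted from the minimum at the reactant end of the path; how far a bond has come means the share made of its change in Wiberg bond order between the path's two ends. 3.8 kcal/mol is the barrier, -33.5 kcal/mol the reaction energy. The saddle point has C5-C3 at 2.40 Å (bond order 0.30). 24%: so far the forming bond has come at the saddle point; over 180 steps of the class, computed alike, the median is 29%, and the middle eight tenths run from 21% to 43%: this step lies inside that span. Cut in two at their median reaction energy, -21.1 kcal/mol, these steps part so: the more downhill half has its saddle points at a median of 25%, the other half at 38%: in this class the bonds have come less far at the saddle points of the more downhill steps; this step is of the more downhill half. Its class beside two others computed alike, in the order of their median reaction energies; each gives that median and the median of how far the bonds have come at the saddle points: an oxidation of a sulfide or thiophene at sulfur by a peracid, 78 steps: -41.9 kcal/mol, 26%; this step's class, 180 steps: -21.1 kcal/mol, 29%; a 1,3-shift of a silyl group from carbon to oxygen, 136 steps: -7.9 kcal/mol, 54%. A next step of this step's class has 14 points to allow for around the class's median: eight of ten or more of its steps keep within that; less far the more downhill that next step is. At the more reliable ωB97M-V/def2-TZVP the median reaction energy for the oxidation of a sulfide or thiophene at sulfur by a peracid would be about -52 kcal/mol in place of -41.9 kcal/mol.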